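Trust only the drawing to start with: `Fc1ccccc1[C:5]#[N+:7][S-:2].C[C:3](C)=[CH2:6]>>C[C:3]1(C)[C:5](c2ccccc2F)=[N:7][S:2][CH2:6]1`. On the left, C5 carries a phenyl ring with a fluorine on the ring carbon next to the point of attachment, and C5 is triply bonded to N7. N7 bears a formal positive charge, and S2, bound to N7, bears a formal negative one. So C5 and S2 are the two outer atoms of a three-atom chain with N7 in the middle. In the alkene, C3 carries two methyl groups and is doubly bonded to C6, a methylene end.

The step drawn here, read from left to right, is a 1,3-dipolar cycloaddition of a nitrile sulfide to an alkene.

Two bonds form: C5-C3 joins the carbon bearing the aryl ring to the carbon bearing the methyl groups, and S2-C6 joins sulfur to the methylene end. C5-N7 drops to a double bond, and C3-C6 drops to a single bond. The product as drawn holds a five-membered ring, with sulfur and nitrogen bound to each other in it. In that ring C3 stands next to C5, so the two methyl groups end up beside the aryl-bearing carbon.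

Distances, heights and sequence lie beyond the drawing, and each claim about them must earn its place. Bond orders need their terms: charges are IAO charges and bond orders are Wiberg bond orders in the IAO basis. Energies need theirs too: The level is B3LYP-D3(BJ)/def2-SVP in the gas phase and the energies are given in electronic energy, unless something else is named; a barrier is counted from the complex of the two partners.

Do the bonds change in a single stretch of the path, or in several?
Along the path the bonds change in one stage.

Where do C5-C3 and S2-C6 stand on the climb?
At 26% of the stretch of the path in which the bonds change the electronic energy at B3LYP-D3(BJ)/def2-SVP in the gas phase is 16.0 kcal/mol above the complex of the two partners, with C5-C3 at 2.45 Å (bond order 0.15), S2-C6 at 2.71 Å (0.19).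

Where, then, does the transition state lie?
The transition state lies at 39% of the stretch of the path in which the bonds change.

How high is it?
The calculation gives a barrier of 17.4 kcal/mol in electronic energy above the complex of the two partners at B3LYP-D3(BJ)/def2-SVP in the gas phase. Beside it stands a barrier of 19.4 kcal/mol in electronic energy above the complex of the two partners at ωB97M-V/def2-TZVP//B3LYP-D3(BJ)/def2-SVP in the gas phase.

Does this saddle point stand nearer the reactant side or the product side?
Judged by how far the bond changes have come, the transition state is early.

Do C5-C3 and S2-C6 change together or one after the other?
At the transition state, S2-C6 and C5-C3 are about equally far along.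

And where does each of them reach the middle of its change?
C5-C3 reaches half of its change at 53% of the stretch of the path in which the bonds change, and S2-C6 reaches half of its change at 52% of that stretch.

Past the transition state, what has become of C5-C3 and S2-C6?
At 75% of the stretch of the path in which the bonds change the electronic energy at B3LYP-D3(BJ)/def2-SVP in the gas phase is 0.8 kcal/mol above the complex of the two partners, with C5-C3 at 1.82 Å (bond order 0.76), S2-C6 at 2.34 Å (0.76).

The point at 75% of that stretch is not the path's end: its energy stands 31.3 kcal/mol above the minimum at the product end of the path.
The calculation closes on a -30.5 kcal/mol reaction energy in electronic energy between the minima at the two ends of the path at B3LYP-D3(BJ)/def2-SVP in the gas phase. On the same geometries the more reliable ωB97M-V/def2-TZVP gives this step a reaction energy of -42.2 kcal/mol.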